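I look at `[H]/N=[CH:5]\[C:6](=C)/[C:8](O)=[CH:2]\C>>[H]/N=[CH:5]\[C@H:2](C)[C:8](O)=[C:6]=C` and begin where the forecaster began. The forecaster pictured a carbon group that would shift from one side of a three-carbon frame to the other. I check the drawing myself. In the reactant `[H]/N=[CH:5]\[C:6](=C)/[C:8](O)=[CH:2]\C`, C5 is bonded to C6. In the product `[H]/N=[CH:5]\[C@H:2](C)[C:8](O)=[C:6]=C`, C5 is bonded to C2. C8 sits between C6 and C2 in both pictures. So C6-C5 breaks. C5-C2 forms. C8-C2 drops to a single bond. C8-C6 rises to a double bond. C6 keeps its methylene double bond, so the product holds two cumulated double bonds. The reacting atoms C5, C6, C8 and C2 make a ring of four atoms at the saddle point. I commit to that.

Now the forecaster's reasoning. The forecaster argued that a four-centred arrangement should be costly. It reasoned that the bond to be broken is a plain single bond between carbons, and that the new bond would form only when the old one is largely gone. The forecaster expected radical-like character on C5 and on the three-carbon frame. It thought that the imine on C5 and the hydroxy group on C8 would help only slightly. The forecaster expected the product to lie above the reactant in energy, and it reasoned that this would keep the barrier high. On geometry, the forecaster expected both partial bonds to be of nearly equal length, with the breaking one expected to be slightly the shorter. The forecaster judged that the transition state should be central, because it thought the energy of reaction would count for little against the intrinsic cost.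

That is the forecast. Next, the geometry. The saddle point shows lengths of 2.07 Å for C5-C2 and 2.06 Å for C6-C5 at the transition state. I want bond orders too, and I fix their meaning: bond orders are Wiberg bond orders in the IAO basis and charges are IAO charges, at B3LYP-D3(BJ)/def2-SVP on the data set's geometries. The calculation gives a bond order of 0.37 for C5-C2 at the transition state and a bond order of 0.38 for C6-C5. For the frame it gives a bond order of 1.19 for C8-C6 and a bond order of 1.24 for C8-C2. On how far each has come: C5-C2 has made 37% of its change in bond order, and C6-C5 has made 64% of its change in bond order. For the pair: on average the two forming and breaking bonds stand at 51% of their change in bond order. The calculation also gives a synchronicity of 0.73 at the transition state. The charges come out as 0.11 e on C5 at the transition state, -0.19 e on C6 and -0.21 e on C2.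

Now I need energies, and with them a convention: barriers are counted from the reactant as the data set optimised it on its own; unless something else is named they are given in electronic energy, in the gas phase, at B3LYP-D3/TZVP. The RGD1 data set reports no path followed from this saddle point at a DFT level; it assigned the saddle point to this reaction with a trained classifier; the energies, at B3LYP-D3/TZVP, are the set's own, and the bond orders and charges are ours, at B3LYP-D3(BJ)/def2-SVP on the set's geometries. The calculation gives a barrier of 82.0 kcal/mol in electronic energy at B3LYP-D3/TZVP in the gas phase (above the reactant as the data set optimised it on its own). Between the two sides it gives a reaction energy in electronic energy at B3LYP-D3/TZVP in the gas phase (between the molecules of the two sides, each as the data set optimised it on its own) that comes to 15.1 kcal/mol. For the way back it gives a 66.9 kcal/mol reverse barrier in electronic energy at B3LYP-D3/TZVP in the gas phase (above the product as the data set optimised it on its own).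

I go item by item. On the forming bond: the blind forecast of 2.18 Å for C5-C2 at the transition state came out 0.11 Å too long, which counts as a hit. On the breaking bond: the forecast of 2.10 Å for C6-C5 came out 0.04 Å too long, which counts as a hit. On the position of the saddle point: the blind forecast that the transition state would be central holds: this is a central transition state. On the barrier: the blind forecast of 48.0 kcal/mol for the barrier in electronic energy at B3LYP-D3/TZVP in the gas phase (above the reactant as the data set optimised it on its own) came out 34.0 kcal/mol too low.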